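`N[C:3](=O)[N:1](N)[C:8](O)=[O:4]`

C3-O4 has to be made and N1-C3 has to be broken in this reaction, and the two bonds share C3: `N[C:3](=O)[N:1](N)[C:8](O)=[O:4]>>N[C:3](=O)[O:4]/[C:8](O)=[N:1]/N`. A carbon-oxygen bond forms, a carbon-nitrogen bond breaks, a carbon-nitrogen single bond becomes a double bond and a carbon-oxygen double bond becomes a single bond: this pattern the step shares with the other members of its class, steps that start from one molecule, all from two public data sets, all recomputed at one level. For the class it counts which bonds change and which of them share an atom, nothing else in the molecule; no member has more than 10 non-hydrogen atoms. The reactant is a hydrazine whose substituted nitrogen, N1, carries three groups: an amino group, the carbonyl carbon C3 and the carbonyl carbon C8. C3 bears an amino group and a carbonyl oxygen besides N1: a urea unit. C8 bears a hydroxyl group and the carbonyl oxygen O4 besides N1: a carbamic acid unit. The reacting atoms run as a chain C3, N1, C8, O4, and C3 and O4 are unbonded in the reactant. C3-O4 forms between the urea carbon and the carbonyl oxygen of the acid unit. N1-C3 breaks at the substituted nitrogen. N1-C8 rises to a double bond, and C8-O4 drops to a single bond. At the saddle point N1, C3, O4 and C8 form a ring of four atoms. New in the product are an oxygen bridge and a carbon-nitrogen double bond: O4 now bears C3 and C8, C3 bears its amino group, its carbonyl oxygen and O4, C8 bears the hydroxyl group, O4 and the double bond to N1, and N1 bears C8 and the amino group. One level throughout, B3LYP-D3(BJ)/def2-SVP, geometries and harmonic frequencies included; 298.15 K, an ideal gas at 1 atm; in this class one molecule passes through the saddle point; each barrier is taken from the minimum at the reactant end of the path. Zero-point energy, thermal enthalpy and entropy all change on the way up; the first two changes, and minus the temperature times the third, make the electronic barrier a free energy of activation. -2.1 kcal/mol: that is the correction of this step, whose barrier is 56.9 kcal/mol in electronic energy and 54.8 kcal/mol in free energy. Taken alone the entropy term amounts to -0.1 kcal/mol; with one molecule, translation is kept and rotation nearly so, and what changes is vibration. In the 111 steps counted for this class the median correction is -2.3 kcal/mol, four in five from -3.1 kcal/mol to -1.1 kcal/mol; this step's correction lies inside that range. On a further step of the class take 2.3 kcal/mol off the electronic barrier and keep a margin of 1.2 kcal/mol: that held in at least four of five counted steps. On this step the rule predicts 54.6 kcal/mol, the calculation finds 54.8 kcal/mol, 0.2 kcal/mol away, inside the margin.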